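`CC(C)[C:7]([N:1](C)[CH2:6][CH:2]=[CH2:3])=[CH2:5]>>CC(C)/[C:7](=[N:1]/C)[CH2:5][CH2:3][CH:2]=[CH2:6]`

`C[N:1]([CH2:6][CH:2]=[CH2:3])[C:7](c1ccccn1)=[CH2:5]>>C/[N:1]=[C:7](/c1ccccn1)[CH2:5][CH2:3][CH:2]=[CH2:6]`

Taken from left to right as drawn, the one reaction is a Claisen-type [3,3]-sigmatropic rearrangement of an allyl vinyl or allyl aryl ether, sulfide or amine and so is the other.

The single change between the two structures is the group on C7: an isopropyl group in the isopropyl member and, in the 2-pyridyl member, a 2-pyridyl group, bonded through the ring carbon next to the ring nitrogen. On the left-hand side of each reaction stands an amine: N1 carries an allyl chain, C6 to C2 to C3, and a vinyl unit, C7 and C5. On the right-hand side stands an imine, in which C7 bears an open chain of C5, C3, C2 and C6 that ends in a methylene. In both members C5-C3 is a new bond on the right-hand side, and N1-C6 is lost. C7-N1 rises to a double bond, C6-C2 rises to a double bond, C5-C7 drops to a single bond and C2-C3 drops to a single bond. The varied group stands on C7 on both sides. C7 is thus itself an atom whose bonds change, and it is bonded to N1 and to C5, one atom from each of the two bonds that break and form.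

The structures of reactants and products were optimised once, at B3LYP-D3(BJ)/def2-SVP, and their harmonic frequencies come from that level too; only the kind of energy changes; level and medium stay B3LYP-D3(BJ)/def2-SVP and the gas phase; one definition serves both members: right-hand side less left-hand side, taken between the reactant and the product, each at its lowest located minimum; which member has the lower, that is the more negative, reaction energy is said only for differences above 1.0 kcal/mol; in the free energies the temperature is 298.15 K and each molecule is an ideal gas at 1 atm.

In electronic energy the reaction energy of the isopropyl member is -7.0 kcal/mol and that of the 2-pyridyl member -9.7 kcal/mol, so that the 2-pyridyl member lies 2.7 kcal/mol lower.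

For the reaction energy in free energy the calculation returns -8.9 kcal/mol for the isopropyl member and -11.7 kcal/mol for the 2-pyridyl member; the two differ by 2.8 kcal/mol, with the 2-pyridyl member the lower.

Run the 2-pyridyl member's reaction forwards and the isopropyl member's backwards, on paper: the energy of that exchange is the 2-pyridyl member's reaction energy less the isopropyl member's.

From electronic energy to free energy, -1.9 kcal/mol is the shift of the isopropyl member's reaction energy and -2.0 kcal/mol that of the 2-pyridyl member's: the difference goes from -2.7 kcal/mol to -2.8 kcal/mol, a change of 0.1 kcal/mol.

Within the class (1,477 counted pairs from 1,515 reactions), one reaction energy shifts by 0.7 kcal/mol and a pair's difference by 0.6 kcal/mol (median sizes); in eight pairs out of ten the difference changes by 1.2 kcal/mol at most; for the 1,083 pairs that can be ranked in electronic energy, the ranking in free energy is the same in 939, reversed in none and too close to call in 144; this pair was itself counted.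

On a further pair from this class, take the difference in free energy to be its value in electronic energy: within 1.2 kcal/mol of that value eight times out of ten; the ranking is kept in 939 of 1,083 ranked pairs; the 0.6 kcal/mol of a difference compares with 0.7 kcal/mol for a reaction energy on its own: larger, though not double; the counts compare one setting with the other and give no verdict on the harmonic treatment.

Held against that rule, this pair's difference changes by 0.1 kcal/mol, within the rule's 1.2 kcal/mol; the ranking is the same both times: the 2-pyridyl member lies lower in electronic energy and in free energy.

How often such an estimate holds was counted on some computed cases of the class; for further cases it may hold less often.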